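What can anyone know before a calculation? The forecaster saw the drawn structures and which bonds change. No number of the calculation reached it. The step as it saw it is `c1c(C)[c:7]([O-:6])c(c(c1C)OC)C(NC[C@@H]1CCCN1CC)=O.[CH3:1][Br:2]>>[O:6]([CH3:1])[c:7]1c(C(NC[C@H]2N(CC)CCC2)=O)c(OC)c(cc1C)C.[Br-:2]`. In kind, the step is a halide displacement at carbon by an aryloxide. O6 stands on C7 of the ring and carries the formal negative charge, and C1 carries three hydrogens and Br2. Two bonds are at stake: O6-C1 forms and C1-Br2 breaks.

What has to be weighed to estimate the barrier? The forecaster reasoned that charge spread into the ring would make O6 less reactive than a bare alkoxide. It thought that the neighbouring amide hydrogen would hold O6 back further. The forecaster judged that C1 would be easy to reach and that bromide would leave readily. It argued that the partners would be bound to each other before the climb. It concluded that much of that binding would have to be given up at the transition state.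

And what of the geometry? The forecaster expected a clearly exothermic step. It inferred that the transition state would be somewhat early. It expected O6-C1 to stand well clear of its final length. It also expected C1-Br2 to be stretched at the saddle point.

Every one of these expectations needs a number to test it. Structures and energies are those of the neural network potential OrbMol v2. The measure is gas-phase free energy (low modes treated after Grimme, 1 atm and 298 K), from the two partners' complex, unless said otherwise.

What is the barrier, then? The calculation yields a 17.8 kcal/mol barrier. The blind forecast of 17.0 kcal/mol for the barrier came out 0.8 kcal/mol too low. The barrier belongs to one initial conformer.

How far have the bonds changed at the top of that climb? A definition has to come in here: GFN2-xTB yielded charges and Wiberg bond orders. The optimised structure carries a bond order of 0.34 for O6-C1 in the transition structure, a bond order of 0.55 for C1-Br2 and a bond order of 1.25 for C7-O6.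

Which distances go with these bond orders? For the forming bond, the geometries show an O6-C1 distance of 2.00 Å at the transition state and O6-C1 at 1.43 Å at the path's end. The blind forecast of 2.03 Å for O6-C1 in the transition state ended up 0.03 Å too long.

The breaking bond is the remaining question. The computed structures show C1-Br2 of length 1.95 Å in the path's first minimum and C1-Br2 at 2.40 Å at the saddle. The forecast of 2.30 Å for C1-Br2 was 0.10 Å too short. The potential was trained to match ωB97M-V in def2-TZVPD.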